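Two bonds have to be made in `C/[N:3]=[N+:8](\C)[N-:4]C(=O)C(F)(F)F.C[CH:7]=[CH2:6]>>C[N:3]1[N:8](C)[N:4](C(=O)C(F)(F)F)[CH2:6][C@@H:7]1C`: N3-C7 and N4-C6. The step drawn here, read from left to right, is a 1,3-dipolar cycloaddition of an azimine to an alkene. The left side holds two molecules. One is an open chain of three nitrogen atoms, N3, N8 and N4. N3 bears a methyl group and is double-bonded to N8, which bears another methyl group and a formal positive charge. N4 has the formal negative charge and bears a trifluoroacetyl group, whose carbonyl carbon is joined directly to it. The other molecule is propene, `[CH2:6]=[CH:7]C`: C7 bears a methyl group and a hydrogen, C6 is the methylene end, and a double bond joins them. The right side is one molecule, `C[C@H:7]1[CH2:6][N:4](C(=O)C(F)(F)F)[N:8](C)[N:3]1C`, a ring of five atoms with no formal charge on N8 or N4. In this ring, the new bond N3-C7 joins the methyl-bearing nitrogen to the methyl-bearing carbon, and the new bond N4-C6 joins the acylated nitrogen to the methylene end. No drawn bond breaks. N3-N8 drops to a single bond, and C7-C6 drops to a single bond. C7 is drawn as a stereocentre in the product, with its configuration specified. The geometries come from B3LYP-D3(BJ)/def2-SVP and stay the same at both levels; a reaction energy is the difference between the separate, relaxed molecules of the two sides; the energies are electronic, in the gas phase. The reaction energy of this step is -44.8 kcal/mol at B3LYP-D3(BJ)/def2-SVP, -45.6 kcal/mol at ωB97M-V/def2-TZVP; that is a shift of -0.8 kcal/mol. For this class (232 counted steps), the median shift is -1.5 kcal/mol, with eight of ten between -2.9 kcal/mol and -0.2 kcal/mol; among those counted, this step lies inside that span. For a further step of this class, take 1.5 kcal/mol off the value at B3LYP-D3(BJ)/def2-SVP, and the result estimates its reaction energy at ωB97M-V/def2-TZVP, give or take 1.4 kcal/mol, that span's farthest reach from its median; the margin tells how well the one level can stand in for the other in this class, not how accurate either is. Applied to this step, the rule turns -44.8 kcal/mol into -46.3 kcal/mol (less 1.5 kcal/mol); the calculation at ωB97M-V/def2-TZVP has -45.6 kcal/mol, a gap of 0.7 kcal/mol, inside the margin.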